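What sits on the reacting atoms of `CC/[CH:4]=[N+:8](/C)[O-:5].CC/[CH:6]=[CH:9]/C>>CC[C@@H:4]1[N:8](C)[O:5][C@@H:9](C)[C@@H:6]1CC`? C4 carries an ethyl group and one hydrogen, and it is double-bonded to N8. N8 carries a methyl group and O5, the atom with the formal negative charge. On the other partner C6 bears an ethyl group, C9 bears a methyl group, and each keeps one hydrogen. The step drawn here, read from left to right, is a 1,3-dipolar cycloaddition of a nitrone to an alkene. As drawn, C4-C6 forms, O5-C9 forms, and a five-membered ring closes. C4-N8 and C6-C9 each drop to a single bond.

What could be said of the climb from these groups alone? The forecaster reasoned that plain alkyl groups on both partners would give an ordinary electronic match. It reasoned that the loss of the pi bonds and the cost of bringing two substituted carbons together at C4-C6 would set the barrier. It expected that barrier to stand somewhat above that of an unsubstituted pair. And what of the product side? The forecaster reasoned that two pi bonds would be traded for two sigma bonds. It expected the step to run downhill in electronic energy. It expected attraction between the alkyl groups in the product to add to that and the substituents on the ring to trim it.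

A figure needs its terms fixed. The setting, unless another is named: electronic energy, ωB97M-V/def2-TZVP//B3LYP-D3(BJ)/def2-SVP, the gas phase, with a barrier measured from the separated molecules.

How high, then, is the saddle point above the two molecules apart? The calculation arrives at a barrier of 19.0 kcal/mol at ωB97M-V/def2-TZVP//B3LYP-D3(BJ)/def2-SVP in the gas phase, in electronic energy, above the separated molecules. The blind forecast of 19.5 kcal/mol for the barrier in electronic energy above the separated molecules at ωB97M-V/def2-TZVP//B3LYP-D3(BJ)/def2-SVP in the gas phase came out 0.5 kcal/mol too high, which counts as a hit.

From where else can the climb be counted? The two partners also form a complex at the reactant end of the path, and that minimum gives a barrier of 24.2 kcal/mol at ωB97M-V/def2-TZVP//B3LYP-D3(BJ)/def2-SVP in the gas phase, in electronic energy, above the complex of the two partners. How far apart do the two zeros lie? Counted from the complex of the two partners the barrier in electronic energy at B3LYP-D3(BJ)/def2-SVP in the gas phase is 7.1 kcal/mol higher than counted from the separated molecules. Keep basis-set superposition in mind: with a double-zeta basis, partners that sit close use each other's basis functions, so the complex and the saddle point both come out a few kcal/mol too low relative to the separated molecules.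

A sceptic asks next what the method does to the figure, so keep the geometries and change the level. With the saddle point and the minima on both sides kept as optimised at B3LYP-D3(BJ)/def2-SVP, the barrier in electronic energy above the separated molecules in the gas phase comes to 13.2 kcal/mol at B3LYP-D3(BJ)/def2-SVP, 12.9 kcal/mol at B3LYP-D3(BJ)/6-31G(d), 14.7 kcal/mol at M06-2X/6-31G(d), 12.6 kcal/mol at PBE0-D3(BJ)/def2-SVP and 19.0 kcal/mol at ωB97M-V/def2-TZVP. The same functional in another basis comes first: with B3LYP-D3(BJ)/def2-SVP as the reference, B3LYP-D3(BJ)/6-31G(d)//B3LYP-D3(BJ)/def2-SVP moves the barrier, counted from the separated molecules, by no more than 0.3 kcal/mol, in electronic energy in the gas phase: the two values count as about the same. Functional and basis both change next: with B3LYP-D3(BJ)/def2-SVP as the reference, M06-2X/6-31G(d)//B3LYP-D3(BJ)/def2-SVP gives a barrier, counted from the separated molecules, that is 1.5 kcal/mol higher, in electronic energy in the gas phase. Another functional on the same basis remains: with B3LYP-D3(BJ)/def2-SVP as the reference, PBE0-D3(BJ)/def2-SVP//B3LYP-D3(BJ)/def2-SVP moves the barrier, counted from the separated molecules, by no more than 0.6 kcal/mol, in electronic energy in the gas phase: the two values count as about the same.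

What does a surrounding continuum do to the barrier? The barrier, counted from the separated molecules, rises by 1.7 kcal/mol on the way from the gas phase into a conductor-like polarizable continuum model of toluene, at B3LYP-D3(BJ)/def2-SVP, in electronic energy, and the barrier, counted from the separated molecules, rises by 2.6 kcal/mol on the way from the gas phase into the SMD (solvation model based on density) continuum model of toluene, at B3LYP-D3(BJ)/def2-SVP, in electronic energy. A second solvent brings a pair of its own: the barrier, counted from the separated molecules, rises by 3.0 kcal/mol on the way from the gas phase into a conductor-like polarizable continuum model of acetonitrile, at B3LYP-D3(BJ)/def2-SVP, in electronic energy, and the barrier, counted from the separated molecules, rises by 3.3 kcal/mol on the way from the gas phase into the SMD (solvation model based on density) continuum model of acetonitrile, at B3LYP-D3(BJ)/def2-SVP, in electronic energy.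

Where does the step lead once the ring has closed? The path ends with a reaction energy of -20.7 kcal/mol at B3LYP-D3(BJ)/def2-SVP in the gas phase, in electronic energy, between the minima at the two ends of the path. The same minima carry a reaction energy of -26.1 kcal/mol at ωB97M-V/def2-TZVP//B3LYP-D3(BJ)/def2-SVP in the gas phase, in electronic energy, between the minima at the two ends of the path. The separated sides show a reaction energy of -32.1 kcal/mol at ωB97M-V/def2-TZVP//B3LYP-D3(BJ)/def2-SVP in the gas phase, in electronic energy, between the separate, relaxed molecules of the two sides. The blind forecast of -33.0 kcal/mol for the reaction energy in electronic energy between the separate, relaxed molecules of the two sides at ωB97M-V/def2-TZVP//B3LYP-D3(BJ)/def2-SVP in the gas phase came out 0.9 kcal/mol too low, which counts as a hit.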